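Which bonds have to be made and broken in `C[S@@:6](=O)[O:4][CH2:3][C:9]#[C:2]c1ccco1>>C[S@@:6](=O)(=[O:4])[C:2](c1ccco1)=[C:9]=[CH2:3]`?

C2-S6 has to form and C3-O4 has to break. As drawn, from left to right, this step is a [2,3] rearrangement of a propargyl sulfinate to an allenyl sulfone. In the reactant, `C[S@@:6](=O)[O:4][CH2:3][C:9]#[C:2]c1ccco1`, sulfur S6 carries a methyl group, a doubly bonded oxygen and the singly bonded oxygen O4. O4 links S6 to the methylene carbon C3. C3 is joined by a single bond to C9, and C9 is tied to C2 by a triple bond. C2 bears a furan ring through the ring carbon next to the ring oxygen; that ring has five atoms, four carbons and one oxygen. In the product, `[CH2:3]=[C:9]=[C:2](c1ccco1)[S:6](C)(=O)=[O:4]`, S6 carries the methyl group, two doubly bonded oxygens and C2. O4-S6 rises to a double bond. C3-C9 rises to a double bond as well. C2-C9 is a triple bond on the left and a double bond on the right. The three carbons C2, C9 and C3 make up the allene. C9 stands between two double bonds and carries no other atom. C2 bears the sulfur S6 and the furan ring, and C3 is a methylene end with two hydrogens.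

The comparison is of electronic energies in the gas phase; the geometries come from B3LYP-D3(BJ)/def2-SVP and stay the same at both levels; a reaction energy is the difference between the reactant and the product, each at its lowest located minimum. For this step the calculation gives a reaction energy of -8.7 kcal/mol at M06-2X/def2-TZVP and of -11.9 kcal/mol at ωB97M-V/def2-TZVP; that is a shift of -3.2 kcal/mol. For this class (78 counted steps), the shift has a median of -3.1 kcal/mol, eight of ten from -3.6 kcal/mol to -2.5 kcal/mol; among those counted, this step lies inside that span. For a further step in this class, the reaction energy at ωB97M-V/def2-TZVP is estimated as the one at M06-2X/def2-TZVP less 3.1 kcal/mol; 0.6 kcal/mol is the margin, as far as that span reaches from the median; the margin is on the shift between the two levels alone, not on how accurate either level is. Applied to this step, the rule turns -8.7 kcal/mol into -11.8 kcal/mol (less 3.1 kcal/mol); at ωB97M-V/def2-TZVP the calculation gives -11.9 kcal/mol; the difference, 0.1 kcal/mol, is inside the margin.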